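`COC(=O)[C:7](/[CH:9]=[N:2]/c1cccc(Cl)c1)=[N+:3]=[N-:4]`

A methyl ester group sits on C7 and a chlorophenyl group on N2 in the reaction as drawn, `COC(=O)[C:7](/[CH:9]=[N:2]/c1cccc(Cl)c1)=[N+:3]=[N-:4]>>COC(=O)[c:7]1[cH:9][n:2](-c2cccc(Cl)c2)[n:4][n:3]1`. The step drawn here, read from left to right, is a ring closure of an alpha-diazoimine to a 1,2,3-triazole. The chlorine of the aryl group stands meta to the ring carbon that carries N2. C7 is the diazo carbon of the reactant: it bears no hydrogen, and its three neighbours are the carbonyl carbon of the ester group, C9 and N3. It is doubly bonded to N3, and N3 is doubly bonded to N4, the terminal atom of the diazo group. As drawn, N3 bears the formal positive charge and N4 the formal negative charge. C9 bears one hydrogen, is singly bonded to C7 and is doubly bonded to N2, the imine nitrogen. N2 has two neighbours in the reactant, C9 and a carbon of the aryl ring, and it has no bond to any atom of the diazo group. The five atoms N4, N3, C7, C9 and N2 thus form an open chain with N4 and N2 as its two ends. N2-N4 is the new bond, and it joins those two ends. N2-C9 and C7-N3 drop to single bonds, and C9-C7 rises to a double bond. The product has a new five-membered ring in which N2 bears the aryl group, C9 its hydrogen and C7 the ester group, and it carries no formal charges. The geometries come from B3LYP-D3(BJ)/def2-SVP; the barriers, electronic energies in the gas phase, count from the reactant at its lowest located minimum. This step's barrier reads 12.5 kcal/mol at M06-2X/def2-TZVP and 10.1 kcal/mol at ωB97M-V/def2-TZVP, a move by -2.4 kcal/mol. Of its class 64 steps are computed alike: for them that move has a median of -2.4 kcal/mol, and eight of ten lie between -3.0 kcal/mol and -1.9 kcal/mol: this step lies inside that span. In eight of ten or more of these steps the class's median, added to the barrier at M06-2X/def2-TZVP, gave the barrier at ωB97M-V/def2-TZVP to within 0.6 kcal/mol: on a next step of the class computed alike allow for that much. For this step the sum is 10.1 kcal/mol and the barrier at ωB97M-V/def2-TZVP 10.1 kcal/mol: 0.0 kcal/mol apart, within the allowance.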